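`O=[N+]([O-])c1c[c:9]2c(cc1F)[c:7]([C:1](=[O:5])[O-:6])[n:2][o:8]2`

Notes to self on this step. Two bonds have to break, C1-C7 and N2-O8, and no new bond between previously unbonded atoms appears in the drawing. Written out, with labels: `O=[N+]([O-])c1c[c:9]2c(cc1F)[c:7]([C:1](=[O:5])[O-:6])[n:2][o:8]2>>[O:5]=[C:1]=[O:6].O=[N+]([O-])c1c[c:9]([O-:8])c([C:7]#[N:2])cc1F`

The step drawn here, read from left to right, is a Kemp decarboxylation, in which a 1,2-benzisoxazole-3-carboxylate loses carbon dioxide as the N-O bond breaks, drawn as one step.

Left side first. The reactant `[O:5]=[C:1]([O-:6])[c:7]1[n:2][o:8][c:9]2cc([N+](=O)[O-])c(F)cc12` has a five-membered ring containing one nitrogen and one oxygen, fused to a benzene ring that bears a nitro group and a fluorine. In the five-membered ring, N2 is bonded to O8, O8 to C9, and C7 to N2. C7 also carries the carboxylate carbon C1, which bears O5 and O6, and the formal negative charge is drawn on O6.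

Now the right side. One product is carbon dioxide, `[O:5]=[C:1]=[O:6]`: C1 with O5 and O6, and O6-C1 rises to a double bond in the drawing. The other product is `[N:2]#[C:7]c1cc(F)c([N+](=O)[O-])c[c:9]1[O-:8]`: the five-membered ring is gone, C7 and N2 are joined as a cyano group, and O8 stays on C9 with the formal negative charge now on it. The benzene ring with its nitro group and fluorine comes through untouched in the drawing. So the negative charge moves from the carboxylate to O8 as drawn.

Now the path. A note on conventions: unless something else is named, an energy here is an electronic energy at B3LYP-D3(BJ)/ma-def2-SVP (with p functions on hydrogen) in a conductor-like polarizable continuum model of acetonitrile and a barrier is counted from the minimum at the reactant end of the path; the geometries were optimised in that medium too. Also, the bond orders are of Wiberg's kind, in the IAO basis. Along the path the bonds change in one stage.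

Watch C1 and C7, then N2 and O8: how long are those two bonds on the way up, and how much bond order do they keep? Once 49% of the stretch of the path in which the bonds change lies behind, the electronic energy at B3LYP-D3(BJ)/ma-def2-SVP (with p functions on hydrogen) in a conductor-like polarizable continuum model of acetonitrile has come to 19.4 kcal/mol above the minimum at the reactant end of the path; C1-C7 measures 1.77 Å (bond order 0.56), N2-O8 measures 2.02 Å (0.45).

Where does the transition state lie? 53% of the stretch of the path in which the bonds change lies before the transition state. The two breaking bonds have made 55% of their change in bond order at the transition state, on average: by that measure (under 40% early, over 60% late) it is central; where it lies on the way, in per cent of the stretch, is another measure.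

How high is it? The climb comes out as a barrier that comes to 19.6 kcal/mol in electronic energy above the minimum at the reactant end of the path at B3LYP-D3(BJ)/ma-def2-SVP (with p functions on hydrogen) in a conductor-like polarizable continuum model of acetonitrile. Alongside stands a barrier that comes to 27.5 kcal/mol in electronic energy above the minimum at the reactant end of the path at ωB97M-V/def2-TZVP//B3LYP-D3(BJ)/ma-def2-SVP (with p functions on hydrogen) in a conductor-like polarizable continuum model of acetonitrile.

On the other side of the transition state, what is left of C1-C7 and N2-O8? Once 98% of the stretch of the path in which the bonds change lies behind, the electronic energy at B3LYP-D3(BJ)/ma-def2-SVP (with p functions on hydrogen) in a conductor-like polarizable continuum model of acetonitrile has come to 3.1 kcal/mol above the minimum at the reactant end of the path; C1-C7 measures 2.28 Å (bond order 0.07), N2-O8 measures 2.46 Å (0.06).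

At 98% of that stretch the path is not yet at its end: the energy there lies 29.2 kcal/mol above the minimum at the product end of the path. For the whole step the calculation has a reaction energy that comes to -26.1 kcal/mol in electronic energy between the minima at the two ends of the path at B3LYP-D3(BJ)/ma-def2-SVP (with p functions on hydrogen) in a conductor-like polarizable continuum model of acetonitrile.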